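Across `Fc1cccc([C:9]#[N+:8][N-:5][C:6](c2ccccc2)=[O:4])c1>>Fc1cccc(-[c:9]2[o:4][c:6](-c3ccccc3)[n:5][n:8]2)c1`, the bond that has to be made is C9-O4, and no bond has to be broken outright: O4, the carbonyl oxygen on C6, becomes bound to C9 at the other end of the chain.

The reactant is one neutral molecule built on an open chain of five atoms, C9, N8, N5, C6 and O4, and it carries two formal charges, plus on N8 and minus on N5. C9 is triply bonded to N8, and its sole substituent is a phenyl ring with a fluorine meta to the point of attachment. N5 is singly bonded to N8 and to C6 and bears no hydrogen. C6 is double-bonded to O4 and bears an unsubstituted phenyl ring, and this end of the chain is a benzoyl group on N5.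

There is one molecule on each side of the arrow, with nothing lost or taken up. In the same step, C9-N8 drops from a triple to a double bond, N5-C6 rises to a double bond, and C6-O4 drops to a single bond.

The product is a neutral molecule that holds a new ring of five atoms, and its drawing carries no formal charges. In that ring, O4 is bound to both C9 and C6, and N5 and N8 bear ring bonds alone.

The numbers of 36 reactions of our own computing, each, as drawn, a ring closure of an N-acyl nitrile imine to a 1,3,4-oxadiazole, stand together on a card (a summary in numbers, counted over reactions of one class) of this reaction's class; these reactions all start from a nitrile imine with a carbon-bound group on the nitrile carbon and an acyl, methoxycarbonyl, dimethylcarbamoyl or (methylthio)carbonyl group on the end nitrogen. At ωB97M-V/def2-TZVP//B3LYP-D3(BJ)/def2-SVP in the gas phase, all energies are electronic; a barrier counts from the minimum at the reactant end of the path. Half of the card's barriers lie under 5.1 kcal/mol, half over it; the middle eight tenths reach from 4.8 kcal/mol to 5.7 kcal/mol. Estimating each member by the median of all the others gives a mean absolute error of 0.4 kcal/mol, and 100% of the members come out within two kcal/mol. The estimate for this reaction is 5.1 kcal/mol: the median of the members beside it. This reaction's calculated barrier is 5.1 kcal/mol. Among the card's barriers this one lies inside the span that holds eight of ten. The estimate meets the calculated barrier to the tenth; the card's mean error is 0.4 kcal/mol. At the saddle point, the card has C9-O4 between 2.28 Å and 2.31 Å in eight of ten reactions and estimates 2.30 Å; calculated: 2.30 Å.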